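`Clc1ccc([C:6]#[N+:8][S-:2])cc1.C[C:4]#[CH:3]>>C[c:4]1[s:2][n:8][c:6](-c2ccc(Cl)cc2)[cH:3]1`

`Clc1ccc([C:6]#[N+:8][S-:2])cc1.Br[C:4]#[CH:3]>>Clc1ccc(-[c:6]2[n:8][s:2][c:4](Br)[cH:3]2)cc1`

One class holds both reactions shown: taken from left to right as drawn, either one is a 1,3-dipolar cycloaddition of a nitrile sulfide to an alkyne.

The single change between the two structures is the group on C4: a methyl group in the methyl member, a bromine atom in the bromo member. On the left-hand side of each reaction stand two molecules. One is the nitrile sulfide, in which C6 carries a chlorophenyl group and a triple bond to N8, and N8, with a positive formal charge, is bonded to S2, with a negative one. The other is a terminal alkyne, with a triple bond between C3, which bears hydrogen, and C4. On the right-hand side stands one neutral molecule, a ring of five atoms: one sulfur, one nitrogen and three carbons. Two bonds are new there, C6-C3 and S2-C4, and they close the ring, whose sequence runs S2, N8, C6, C3, C4. No bond of the left-hand side breaks: C6-N8 and C3-C4, triple on the left, stand as ring bonds on the right. The changed group sits directly on a reacting atom on both sides: on the alkyne carbon C4 at the left, and at the right on the same C4, bonded to S2 and C3 in the ring.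

Two reaction energies within 1.0 kcal/mol of each other are too close to call; otherwise the more negative one is named as the lower; what is compared throughout is the reaction energy at B3LYP-D3(BJ)/def2-SVP in the gas phase; both reaction energies are defined alike: the difference between the separate, relaxed molecules of the two sides, with the left-hand side subtracted; the four numbers rest on the structures optimised at B3LYP-D3(BJ)/def2-SVP, on which the harmonic frequencies are computed at the same level; in the free energies the temperature is 298.15 K and each molecule is an ideal gas at 1 atm; both reactions join two molecules into one; the entropy lost with the free motion of two molecules enters only the free energy, with a plus sign.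

In electronic energy, -79.8 kcal/mol is computed as the reaction energy of the methyl member, -84.6 kcal/mol as that of the bromo member: a difference of 4.8 kcal/mol, and the bromo member lies lower.

Taken in free energy, the reaction energy is -63.7 kcal/mol in the methyl member's case and -69.0 kcal/mol in the bromo member's; the difference comes to 5.3 kcal/mol, and the lower value belongs to the bromo member.

Run the bromo member's reaction forwards and the methyl member's backwards, on paper: the energy of that exchange is the bromo member's reaction energy less the methyl member's.

The shifts from electronic energy to free energy are +16.1 kcal/mol (the methyl member) and +15.6 kcal/mol (the bromo member); the difference between the two changes by 0.5 kcal/mol, from -4.8 kcal/mol to -5.3 kcal/mol.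

Within the class (434 counted pairs from 325 reactions), this change of the kind of energy shifts a reaction energy by 17.2 kcal/mol and the difference within a pair by 0.4 kcal/mol, median sizes; in eight pairs out of ten the difference changes by at most 0.9 kcal/mol; 229 pairs can be ranked in electronic energy, and in free energy the ranking is unchanged in 205, reversed in none and lost, as too close, in 24; this pair was itself counted for the class.

If a further pair from the class is to be judged, the difference in free energy can be put equal to the one in electronic energy, a rule that is off by 0.9 kcal/mol or less eight times out of ten; of the 229 ranked pairs the ranking survives in 205; for a single reaction energy the median shift is 17.2 kcal/mol: at least twice a difference's 0.4 kcal/mol; whether the harmonic treatment is right in itself, these counts do not say.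

For this pair the rule is off by 0.5 kcal/mol, a miss within the 0.9 kcal/mol that covers eight pairs in ten; the ranking is the same both times: the bromo member lies lower in electronic energy and in free energy.

How often such an estimate holds was counted on some computed cases of the class; for further cases it may hold less often.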